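`[N-:8]=[N+:5]=[O:4].COC(OC)[CH:7]=[CH2:1]`

Start with what you can read off the drawing. On the alkene, C7 carries the acetal carbon with its two methoxy groups, while C1 is a bare methylene end. In the other partner, N8 is the negatively charged terminal nitrogen, N5 the positively charged centre and O4 the oxygen end. You are looking at `[N-:8]=[N+:5]=[O:4].COC(OC)[CH:7]=[CH2:1]>>COC(OC)[C@@H:7]1[N:8]=[N:5][O:4][CH2:1]1`.

The step drawn here, read from left to right, is a 1,3-dipolar cycloaddition of nitrous oxide to an alkene.

Which bonds change? O4-C1 and N8-C7 form in the same step, while C1-C7 and O4-N5 each drop to a single bond. The new ring as drawn holds five atoms: C1, C7, N8, N5 and O4.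

What height should you look for? The forecaster judged the dipole to be sluggish. It thought the dipole too stable and too weakly polarizable for strong orbital interactions with a simple alkene. It expected a heavy distortion cost to bend the dipole and pyramidalize the alkene carbons before bonding set in.

And the energy of the whole step? The forecaster reasoned that trading two pi bonds for two sigma bonds should release energy. It expected the stable dipole and the weak nitrogen-oxygen bond of the new ring to give part of that back. It concluded that the step would still run downhill.

Now for the numbers. For everything that comes next, the level is ωB97M-V/def2-TZVP//B3LYP-D3(BJ)/def2-SVP in the gas phase, the energies are given in electronic energy and a barrier is counted from the separated molecules, unless something else is named. How high is the climb, then? The calculation gives a barrier of 27.6 kcal/mol at ωB97M-V/def2-TZVP//B3LYP-D3(BJ)/def2-SVP in the gas phase, in electronic energy, above the separated molecules. The blind forecast of 28.0 kcal/mol for the barrier in electronic energy above the separated molecules at ωB97M-V/def2-TZVP//B3LYP-D3(BJ)/def2-SVP in the gas phase proved 0.4 kcal/mol too high, which counts as a hit.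

What is the next kind of energy to try? Zero-point energy is the vibrational energy that a molecule keeps even at absolute zero. Include it and you read a barrier of 28.8 kcal/mol at ωB97M-V/def2-TZVP//B3LYP-D3(BJ)/def2-SVP in the gas phase, in electronic energy with zero-point energy, above the separated molecules. With enthalpy you have a barrier of 27.9 kcal/mol at ωB97M-V/def2-TZVP//B3LYP-D3(BJ)/def2-SVP in the gas phase, in enthalpy, above the separated molecules. Turn to free energy and you meet a barrier of 39.7 kcal/mol at ωB97M-V/def2-TZVP//B3LYP-D3(BJ)/def2-SVP in the gas phase, in free energy (harmonic, 1 atm), above the separated molecules. Give the low modes Grimme's treatment and you have a barrier of 40.1 kcal/mol at ωB97M-V/def2-TZVP//B3LYP-D3(BJ)/def2-SVP in the gas phase, in free energy (low modes after Grimme, 1 atm), above the separated molecules. Move to the other standard state and you reach a barrier of 38.2 kcal/mol at ωB97M-V/def2-TZVP//B3LYP-D3(BJ)/def2-SVP in the gas phase, in free energy (low modes after Grimme, 1 M), above the separated molecules. Its harmonic partner is a barrier of 37.8 kcal/mol at ωB97M-V/def2-TZVP//B3LYP-D3(BJ)/def2-SVP in the gas phase, in free energy (harmonic, 1 M), above the separated molecules.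

Where does the step lead? The step has a reaction energy of -13.0 kcal/mol at ωB97M-V/def2-TZVP//B3LYP-D3(BJ)/def2-SVP in the gas phase, in electronic energy, between the separate, relaxed molecules of the two sides. The blind forecast of -12.0 kcal/mol for the reaction energy in electronic energy between the separate, relaxed molecules of the two sides at ωB97M-V/def2-TZVP//B3LYP-D3(BJ)/def2-SVP in the gas phase proved 1.0 kcal/mol too high, which counts as a hit. The path has a reaction energy of -8.5 kcal/mol at ωB97M-V/def2-TZVP//B3LYP-D3(BJ)/def2-SVP in the gas phase, in electronic energy, between the minima at the two ends of the path. It also has a reaction energy of -3.1 kcal/mol at B3LYP-D3(BJ)/def2-SVP in the gas phase, in electronic energy, between the minima at the two ends of the path.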